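`[N-:4]=[N+:2]=[O:8].CCOC(=O)C[C:3]#[CH:7]`

Note to self on this one: the ring to keep in view has five atoms, O8, N2, N4, C7 and C3. Three of them come from one molecule and two from the other. The whole step as drawn is `[N-:4]=[N+:2]=[O:8].CCOC(=O)C[C:3]#[CH:7]>>CCOC(=O)C[c:3]1[o:8][n:2][n:4][cH:7]1`.

On the left, `[N-:4]=[N+:2]=[O:8]` is a chain of three atoms: N4 at one end with the formal negative charge, N2 in the middle with the formal positive charge, O8 at the other end. Next to it, `CCOC(=O)C[C:3]#[CH:7]` carries the triple bond C3-C7. C7 is the terminal carbon and holds the hydrogen; C3 holds the methylene group that links on to the ethyl ester group. On the right, `CCOC(=O)C[c:3]1[o:8][n:2][n:4][cH:7]1` has all five atoms in one ring. Going round it: O8, N2, N4, C7, C3, and back to O8. The side chain stays on C3, and the ester group is drawn unchanged.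

As drawn, from left to right, this step is a 1,3-dipolar cycloaddition of nitrous oxide to an alkyne.

Reading the two sides against each other, two new bonds form: O8-C3 and N4-C7. O8 ends up joined to C3 and N2, and N4 to N2 and C7. C3-C7 stays a link between the same two carbons, a triple bond on the left and a ring bond on the right.

Conventions for these notes: unless something else is named, barriers are counted from the complex of the two partners and given in electronic energy, in the gas phase, at B3LYP-D3(BJ)/def2-SVP. Also, the bond orders are of Wiberg's kind, in the IAO basis.

The pairs to look at are O8 with C3 and N4 with C7. On the computed path, 2% into the stretch of the path in which the bonds change, the electronic energy at B3LYP-D3(BJ)/def2-SVP in the gas phase stands at 17.7 kcal/mol above the complex of the two partners; O8-C3 is 2.46 Å long (bond order 0.06), N4-C7 is 2.36 Å long (0.08).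

Where does the transition state lie? In the calculation, the transition state is reached at 32% of the stretch of the path in which the bonds change.

How far have the bond changes come at that point? Judged by how far the bond changes have come at the transition state, 27% on average (under 40% early, over 60% late), the transition state is early; the per cent of the stretch says where it lies on the way, which is another measure. Along the path the bonds change in one stage.

How high is the barrier? The calculation gives a barrier that comes to 28.4 kcal/mol above the complex of the two partners, in electronic energy at B3LYP-D3(BJ)/def2-SVP in the gas phase. Beside it stands a barrier that comes to 32.8 kcal/mol above the complex of the two partners, in electronic energy at ωB97M-V/def2-TZVP//B3LYP-D3(BJ)/def2-SVP in the gas phase.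

Back to O8-C3 and N4-C7. On the same computed path, 74% into the stretch of the path in which the bonds change, the electronic energy at B3LYP-D3(BJ)/def2-SVP in the gas phase stands at 3.9 kcal/mol below the complex of the two partners; O8-C3 is 1.76 Å long (bond order 0.77), N4-C7 is 1.52 Å long (1.03).

The path goes on beyond the point at 74% of that stretch: the energy there is still 35.3 kcal/mol above the minimum at the product end of the path. For the whole step the computed value is a reaction energy that comes to -39.2 kcal/mol between the minima at the two ends of the path, in electronic energy at B3LYP-D3(BJ)/def2-SVP in the gas phase.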